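`O=[N+](c1c(N)nc(NCCN(c2c[cH:9][c:7]([N:1]3[CH2:4]CN(C)CC3=O)[c:8](-[c:6]3[c:3]([Cl:2])cc(c[cH:11]3)Cl)[n:5]2)C)cc1)[O-]`

A dichlorophenyl ring sits at C8 of a six-membered nitrogen ring, and a six-membered lactam joins the neighbouring C7 through N1. The molecule is `O=[N+](c1c(N)nc(NCCN(c2c[cH:9][c:7]([N:1]3[CH2:4]CN(C)CC3=O)[c:8](-[c:6]3[c:3]([Cl:2])cc(c[cH:11]3)Cl)[n:5]2)C)cc1)[O-]`. The moving part is the bond C8-C6, which links the two aromatic rings. Next to the axis, N5 is bare, C7 bears a nitrogen substituent, C11 bears a hydrogen and C3 bears a chlorine. No bond forms or breaks: this is a biaryl-type turn through the plane. At the saddle point C7 faces C11 and N5 faces C3. Behind the coordinates and energies stands the neural network potential OrbMol v2.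

The forecaster judged this passage the gentler of the two flat routes, for it set the large chlorine beside the small ring nitrogen and the small hydrogen beside the lactam nitrogen, whereas the other route pressed chlorine against the lactam. Even so, the forecaster saw strain in two places: the chlorine met the lone pair of N5, with electrostatic repulsion on top of contact strain, and H11 was driven into N1 and its flanking lactam atoms. The lactam ring was expected to stay roughly perpendicular to the pyridine-type ring, with C4 and the carbonyl above and below the plane, leaving H11 pressed mainly against N1. Some relief was foreseen from splaying the C7-C8-C6 angle, bending N1 and the chlorine outward and puckering the rings a little, and conjugation regained near the flat form seemed to repay only a little of the cost. Adding a share for the chlorine side and a somewhat smaller share for the hydrogen side gave the forecaster a barrier of moderate height. At the start the rings were pictured as strongly twisted yet short of perpendicular, as the lone pair of N5 tolerated some approach and some conjugation survived.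

The potential approximates ωB97M-V with def2-TZVPD. The calculation follows the ring turn from one minimum over the saddle to the next minimum. Values are gas-phase electronic energy, counted from the first minimum. The path crosses a saddle point 10.1 kcal/mol above the start. One starting conformer lies behind the barrier. For the barrier the forecast was 9.5 kcal/mol, 0.6 kcal/mol too low. The step ends 1.3 kcal/mol above its start, and the same saddle sets a barrier of 8.8 kcal/mol for the way back. The twist about C8-C6 is about 70° in the form it leaves, 6° in the transition state and about 60° in the form it reaches. The guess for the twist at the start, 62°, lay about 8° too narrow. The torsion C7-C8-C6-C3 measures -172° in the transition state. On the edge where C7 faces C11, the closest contact at the transition state is N1···H11 at 2.07 Å, and where N5 passes C3, N5···Cl2 closes to 2.90 Å at the saddle point. In the form it leaves the angle C8-C6-C11 is 118°, at the transition state 120°, in the form it reaches 119°. The group joined through N1-C7 turns as well. Only this passage was computed, not the one that brings C7 past C3.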